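Let us put the step on the board: `c1ccc2c([n:8]1)c(C#N)c(N1CCCCCC1)[nH]2.[CH3:9][Br:2]>>c1([nH]c2c(c1C#N)[n+:8]([CH3:9])ccc2)N1CCCCCC1.[Br-:2]`. We read the substrate around N8. N8 belongs to the six-membered ring and carries no hydrogen. Its two neighbours are ring carbons, one bearing hydrogen and the other a fusion carbon shared with the five-membered ring. That fusion carbon is bonded to the ring carbon with the cyano group. Next around the five-membered ring comes the carbon that holds a seven-membered saturated ring through that ring's nitrogen, and then the ring nitrogen with its hydrogen. On the other partner, C9 carries three hydrogens and Br2.

The step is an SN2 attack on an alkyl halide by the ring nitrogen of a pyridine-type ring.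

Between the drawn sides, N8-C9 forms and C9-Br2 breaks. In the product, N8 bears a positive formal charge and Br2 is a bromide ion. Our questions go on the board: how long are these two bonds at the saddle point, how much bond does each carry there, and which partner gives up electrons?

For scale, we note C9-Br2 of length 1.94 Å in the path's first minimum and an N8-C9 distance of 1.48 Å at the end of the path. GFN2-xTB provided both the charges and the Wiberg bond orders. At the saddle point, the optimised structure shows lengths of 1.89 Å for N8-C9 and 2.54 Å for C9-Br2 at the saddle. Here we find a bond order of 0.45 for N8-C9 beside a bond order of 0.48 for C9-Br2. On the flow of charge, the substrate has given up charge at the transition state, and the bromomethane has taken up charge at the saddle point.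

What remains is the height of the climb. The origin of the structures and energies is the neural network potential OrbMol v2. One convention for what comes: counting starts at the two partners' complex, in gas-phase electronic energy, except where stated. For this step the calculation yields a barrier that comes to 32.5 kcal/mol. The path was followed from one starting conformer. The potential approximates ωB97M-V in def2-TZVPD.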